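In `CC/[CH:3]=[N+:7](/C)[CH2-:6].CO[C:8](C)=[CH2:1]>>CC[C@@H:3]1[N:7](C)[CH2:6][C@:8](C)(OC)[CH2:1]1` two bonds have to be made, C3-C1 and C6-C8. C3-N7 drops to a single bond and so does C1-C8, in the same step. The step drawn here, read from left to right, is a 1,3-dipolar cycloaddition of an azomethine ylide to an alkene.

On the left, N7 bears a formal positive charge and a methyl group. It stands between C3, which carries an ethyl group, and C6, a methylene end with a formal negative charge. In the partner, C1 is a methylene end, and C8 bears a methyl group and a methoxy group. C3 joins C1 and C6 joins C8, so the drawn product is a five-membered ring of N7, C3, C1, C8 and C6. That ring has the methyl group on N7, the ethyl group on C3, and both the methyl and the methoxy group on C8.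

At the saddle point the reacting atoms form a ring of five atoms, and the shape is endo, with methyl as the reference group. That saddle point and the minima on both sides were optimised at B3LYP-D3(BJ)/def2-SVP in gas phase; the other levels taken up below are single points on those geometries. How high is the barrier at the geometry's own level, what reaction energy stands beside it, and how far do the numbers differ at each other level? This discussion stays with one saddle point and ranks no level.

Here the level is B3LYP-D3(BJ)/def2-SVP in the gas phase, energies are told in electronic energy and a barrier is measured from the separated molecules, save where something else is named. The calculation finds a barrier that comes to 5.2 kcal/mol in electronic energy above the separated molecules at B3LYP-D3(BJ)/def2-SVP in the gas phase. For the step as a whole, the same structures yield a reaction energy that comes to -59.4 kcal/mol in electronic energy between the separate, relaxed molecules of the two sides at B3LYP-D3(BJ)/def2-SVP in the gas phase.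

Now the first single-point level, which keeps the basis set of the optimisation. Its result for the climb is a barrier that comes to 15.5 kcal/mol in electronic energy above the separated molecules at B3LYP/def2-SVP//B3LYP-D3(BJ)/def2-SVP in the gas phase. For the step as a whole there is a reaction energy that comes to -51.1 kcal/mol in electronic energy between the separate, relaxed molecules of the two sides at B3LYP/def2-SVP//B3LYP-D3(BJ)/def2-SVP in the gas phase. How large is the shift in the barrier? Set against B3LYP-D3(BJ)/def2-SVP, B3LYP/def2-SVP//B3LYP-D3(BJ)/def2-SVP raises the barrier, counted from the separated molecules, by 10.3 kcal/mol; both barriers are in electronic energy in the gas phase.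

The second single-point level brings a different basis set as well. Its result for the climb is a barrier that comes to 10.7 kcal/mol in electronic energy above the separated molecules at ωB97X-D/def2-TZVP//B3LYP-D3(BJ)/def2-SVP in the gas phase. For the step as a whole the calculation arrives at a reaction energy that comes to -62.8 kcal/mol in electronic energy between the separate, relaxed molecules of the two sides at ωB97X-D/def2-TZVP//B3LYP-D3(BJ)/def2-SVP in the gas phase. And the shift in this case? Set against B3LYP-D3(BJ)/def2-SVP, ωB97X-D/def2-TZVP//B3LYP-D3(BJ)/def2-SVP raises the barrier, counted from the separated molecules, by 5.5 kcal/mol; both barriers are in electronic energy in the gas phase.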